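In the reactant `CO[CH2:5][C@H:2](C)[O:1][C:4](=[S:6])SC`, C5 is a methylene carbon bearing a methoxy group and H5; its neighbour C2 is a stereocentre bearing a methyl group, a hydrogen and O1. O1 links C2 to C4, and C4 bears a methylthio group and a double bond to S6. The reaction as drawn is `CO[CH2:5][C@H:2](C)[O:1][C:4](SC)=[S:6]>>CO/[CH:5]=[CH:2]/C.CS[C:4](=[O:1])[SH:6]`. As drawn, from left to right, this step is a Chugaev elimination. Two molecules stand on the product side. The enol ether `C/[CH:2]=[CH:5]/OC` has the methoxy group on C5 and the methyl group on C2, drawn trans across the double bond between these two carbons. The other product, `CS[C:4](=[O:1])[SH:6]`, has C4 bearing the methylthio group, O1 and S6, with the former H5 on S6 as a thiol hydrogen. H5 passes from C5 to S6: the H5-C5 bond breaks and the H5-S6 bond forms. The C2-O1 bond breaks as well. C5-C2 rises to a double bond, O1-C4 rises to a double bond, and C4-S6 drops to a single bond. C2 is no stereocentre on the product side. H5, C5, C2, O1, C4 and S6 form a ring of six atoms at the transition state. All energies are electronic energies in the gas phase; reaction energies are differences between the separate, relaxed molecules of the two sides; one set of geometries, optimised at B3LYP-D3(BJ)/def2-SVP, serves both levels. For this step the calculation gives a reaction energy of 10.1 kcal/mol at M06-2X/def2-TZVP and of 9.6 kcal/mol at ωB97M-V/def2-TZVP: the reaction energy shifts by -0.5 kcal/mol. Among the 148 steps counted for this class, the shift has a median of -0.8 kcal/mol, eight of ten from -1.5 kcal/mol to -0.3 kcal/mol; this step, one of those counted, lies inside that span. For a further step in this class, take 0.8 kcal/mol off the value at M06-2X/def2-TZVP, and the result estimates its reaction energy at ωB97M-V/def2-TZVP, give or take 0.7 kcal/mol (how far the span above reaches from its median); it is the shift's spread that the margin measures: how near either level comes to the true value is another matter. On this step: 10.1 kcal/mol less 0.8 kcal/mol gives 9.3 kcal/mol; at ωB97M-V/def2-TZVP the calculation gives 9.6 kcal/mol; the difference, 0.3 kcal/mol, is inside the margin.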